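Groups on and next to the reacting atoms, straight off the drawing: `O=[c:4]1[o:9][n:8][c:2](-[c:3]2ccc(-c3cccc(F)c3)cc2)[o:1]1>>O=[C:4]=[O:9].Fc1cccc(-c2cc[c:3]([N:8]=[C:2]=[O:1])cc2)c1`. As drawn, from left to right, this step is a loss of carbon dioxide from a dioxazolone to an isocyanate (the Lossen type).

Reactant: a five-membered ring that runs C4, O9, N8, C2, O1 and back to C4. C4 is the carbonyl carbon: it holds an oxygen outside the ring, an atom with no label, and it is bonded to both ring oxygens. O9 bridges C4 and N8; O1 bridges C4 and C2. N8 holds nothing outside the ring, and its two neighbours are O9 and C2. C2 is the one ring atom with a substituent, an aryl group attached through C3. No ring atom of the five-membered ring carries a hydrogen. C3 is a carbon of a benzene ring and carries no hydrogen either. The position opposite C3 on that benzene ring holds a second benzene ring, and the fluorine stands on this second ring, meta to the link between the two rings. Neither the second ring nor the fluorine holds a labelled atom.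

Now the bonds. Three break. C3-C2 breaks, which takes the aryl group off the ring carbon. N8-O9 and C4-O1 break as well, and these two lie in the ring and cut it into two fragments. One bond forms: C3-N8, which puts the aryl group on the nitrogen. O9-C4 rises to a double bond, and C4 with its two oxygens leaves as carbon dioxide. C2-O1 rises to a double bond in the other fragment, and N8, C2 and O1 now make up the isocyanate group on C3.

The geometries come from B3LYP-D3(BJ)/def2-SVP; the barriers, electronic energies in the gas phase, count from the reactant at its lowest located minimum. 42.5 kcal/mol at B3LYP/def2-SVP, 42.1 kcal/mol at B3LYP-D3(BJ)/def2-SVP: this step's barrier moves by -0.4 kcal/mol between the two. That move has a median of -0.3 kcal/mol in its class (213 steps computed alike) and runs from -0.6 kcal/mol to -0.2 kcal/mol in eight of ten: this step lies inside that span. Between B3LYP/def2-SVP and B3LYP-D3(BJ)/def2-SVP the class's median move is small, -0.3 kcal/mol: on a next step of this class computed alike it is the allowance that counts: 0.3 kcal/mol around the barrier at B3LYP/def2-SVP with the median added, as in eight of ten or more of these steps. This step's own sum, 42.2 kcal/mol, misses its barrier at B3LYP-D3(BJ)/def2-SVP by 0.1 kcal/mol: within the allowance; with nothing added the two barriers lie 0.4 kcal/mol apart; this step is itself among the 213 steps counted.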